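As drawn, `C[C:7]#[N+:6][CH-:2]/[C:3](C)=[N:4]/c1cccc(C#N)c1>>C[c:7]1[n:6][cH:2][c:3](C)[n:4]1-c1cccc(C#N)c1` has a methyl group on C7, a methyl group on C3, one hydrogen on C2, and on N4 a phenyl ring that carries a cyano group meta to that nitrogen. The step drawn here, read from left to right, is a ring closure of a C-imidoyl nitrile ylide to an imidazole.

Which atoms make up the reacting chain? In the reactant `C[C:7]#[N+:6][CH-:2]/[C:3](C)=[N:4]/c1cccc(C#N)c1`, five atoms stand in an open row: C7, N6, C2, C3, N4. C7 is joined to N6 by a triple bond, N6 to C2 by a single bond, C2 to C3 by a single bond, and C3 to N4 by a double bond. C7 and N4 are the two ends of that chain, and no bond joins them.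

Where do the formal charges sit? N6 carries the plus charge and its neighbour C2 the minus charge. C3, C7 and N4 carry none, and the molecule as a whole is neutral.

Which bonds change? One bond forms: C7-N4 joins the two ends of the chain, and a five-membered ring closes. Three bonds of the chain change their order, read with the product ring written in localised bonds. C3-N4 drops to a single bond. C2-C3 rises to a double bond. C7-N6 goes from a triple bond to a double bond.

What is new in the product `C[c:7]1[n:6][cH:2][c:3](C)[n:4]1-c1cccc(C#N)c1`? N4 now bears C3, C7 and the substituted phenyl ring, C7 bears N4, N6 and its methyl group, and both formal charges are gone. The hydrogen on C2, both methyl groups and the cyano group stay on the atoms that bore them.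

Barriers from the reactant at its lowest located minimum, in electronic energy, in the gas phase, on geometries optimised at B3LYP-D3(BJ)/def2-SVP. This step's barrier reads 1.7 kcal/mol at B3LYP-D3(BJ)/def2-SVP and 1.1 kcal/mol at ωB97M-V/def2-TZVP, a move by -0.6 kcal/mol. The class's own record, 42 steps computed alike: a median move of -0.5 kcal/mol, eight of ten from -0.9 kcal/mol to +1.0 kcal/mol: this step lies inside that span. A small median move, -0.5 kcal/mol: what counts on a next step of this class computed alike is the allowance, 1.5 kcal/mol around the barrier at B3LYP-D3(BJ)/def2-SVP with the median added: it held in eight of ten or more of these steps. On this step itself 1.7 kcal/mol with the median added gives 1.2 kcal/mol, 0.1 kcal/mol from the 1.1 kcal/mol at ωB97M-V/def2-TZVP: within that allowance; without the median added the miss is 0.6 kcal/mol; this step is one of the 42 steps counted.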